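`[CH3:3][OH:6].COC[C:1](c1ccc(F)cc1)=[O:4]`

The carbonyl carbon C1 of the ketone carries a para-fluorophenyl ring and a methoxymethyl group, and a double bond joins it to O4. In methanol, C3 bears H3 and O6 bears H6. The step as drawn is `[CH3:3][OH:6].COC[C:1](c1ccc(F)cc1)=[O:4]>>[CH2:3]=[O:6].COC[C@H:1](c1ccc(F)cc1)[OH:4]`. The step drawn here, read from left to right, is an uncatalysed transfer of two hydrogens from an alcohol to a carbonyl group. H3-C1 and H6-O4 form, and H3-C3 and O6-H6 break. C3-O6 rises to a double bond and C1-O4 drops to a single bond.

From these structures the forecaster judged the oxidation of methanol to be costly. The forecaster reasoned that formaldehyde would be the least stabilised carbonyl compound. Reducing this ketone was expected to return less energy than reducing a dialkyl ketone would, since the conjugation of the aryl ring with the carbonyl group would be lost. The forecaster concluded that the oxidation would outweigh the reduction, so that the step should be uphill. For the barrier, the forecaster reasoned that a hydride and a proton would have to move with no metal or acid to polarise either partner. It reasoned that H3-C3 would break in an almost nonpolar environment. The forecaster assumed that the ether substituent and the aryl ring would trim the cost only slightly.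

What follows is electronic energy at ωB97M-V/def2-TZVP on geometries from B3LYP-D3(BJ)/def2-SVP in the gas phase wherever nothing else is named, with each barrier counted from the separated molecules. For the double transfer the calculation gives a barrier of 31.7 kcal/mol in electronic energy above the separated molecules at ωB97M-V/def2-TZVP//B3LYP-D3(BJ)/def2-SVP in the gas phase. The blind forecast of 45.0 kcal/mol for the barrier in electronic energy above the separated molecules at ωB97M-V/def2-TZVP//B3LYP-D3(BJ)/def2-SVP in the gas phase came out 13.3 kcal/mol too high.

The two molecules also form a complex at the reactant end of the path, and that complex offers a second starting point. From there the same saddle point has a barrier of 37.7 kcal/mol in electronic energy above the complex of the two partners at ωB97M-V/def2-TZVP//B3LYP-D3(BJ)/def2-SVP in the gas phase.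

The same geometries also serve other levels, and the barrier in electronic energy above the separated molecules in the gas phase, always with the saddle point and the minima on both sides as optimised at B3LYP-D3(BJ)/def2-SVP, comes to 22.9 kcal/mol at B3LYP-D3(BJ)/def2-SVP, 30.8 kcal/mol at M06-2X/6-311+G(d,p), 26.6 kcal/mol at ωB97X-D/def2-SVP, 31.0 kcal/mol at ωB97X-D/def2-TZVP and 31.7 kcal/mol at ωB97M-V/def2-TZVP. Each of these can be set against the geometry's own level. Going from B3LYP-D3(BJ)/def2-SVP to ωB97X-D/def2-SVP//B3LYP-D3(BJ)/def2-SVP, in electronic energy in the gas phase, raises the barrier, counted from the separated molecules, by 3.7 kcal/mol. In the same way, going from B3LYP-D3(BJ)/def2-SVP to ωB97X-D/def2-TZVP//B3LYP-D3(BJ)/def2-SVP, in electronic energy in the gas phase, raises the barrier, counted from the separated molecules, by 8.1 kcal/mol. Likewise, going from B3LYP-D3(BJ)/def2-SVP to M06-2X/6-311+G(d,p)//B3LYP-D3(BJ)/def2-SVP, in electronic energy in the gas phase, raises the barrier, counted from the separated molecules, by 7.9 kcal/mol.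

The step leads on to formaldehyde and the alcohol. The path shows a reaction energy of 9.1 kcal/mol in electronic energy between the minima at the two ends of the path at B3LYP-D3(BJ)/def2-SVP in the gas phase. The step has a reaction energy of 6.1 kcal/mol in electronic energy between the minima at the two ends of the path at ωB97M-V/def2-TZVP//B3LYP-D3(BJ)/def2-SVP in the gas phase. The two sides show a reaction energy of 7.8 kcal/mol in electronic energy between the separate, relaxed molecules of the two sides at ωB97M-V/def2-TZVP//B3LYP-D3(BJ)/def2-SVP in the gas phase. The blind forecast of 7.0 kcal/mol for the reaction energy in electronic energy between the separate, relaxed molecules of the two sides at ωB97M-V/def2-TZVP//B3LYP-D3(BJ)/def2-SVP in the gas phase came out 0.8 kcal/mol too low, which counts as a hit.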